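`CCC[C:9]([C-:1](C#N)[N+:7](c1ccccc1)=[CH2:2])=[O:3]`

The bond that has to be made is C2-O3, joining the methylene carbon to the carbonyl oxygen, and no bond is drawn as broken in the reaction `CCC[C:9]([C-:1](C#N)[N+:7](c1ccccc1)=[CH2:2])=[O:3]>>CCC[C:9]1=[C:1](C#N)[N:7](c2ccccc2)[CH2:2][O:3]1`. The step drawn here, read from left to right, is a ring closure of an acyl azomethine ylide to a 4-oxazoline. The reactant is an open chain apart from its phenyl ring, and its reacting atoms run in the order C2, N7, C1, C9, O3. C2 is an unsubstituted methylene end, joined by a double bond to N7. N7 bears the formal positive charge and the phenyl group. C1, the next atom, bears the formal negative charge, the cyano group and the acyl carbon C9. C9 carries a propyl chain and a double bond to O3, the other end of the chain of five atoms. Closing C2-O3 joins the two ends of that chain. In the same step, N7-C2 drops to a single bond, C9-O3 drops to a single bond, and C1-C9 rises to a double bond. The product has a new five-membered ring in which O3 bears C2 and C9, C2 is a ring methylene between O3 and N7, and C1 and C9 share the ring double bond, with the formal charges on N7 and C1 gone. On geometries from B3LYP-D3(BJ)/def2-SVP throughout: electronic energies in the gas phase, with barriers from the reactant at its lowest located minimum. -2.0 kcal/mol: by so much this step's barrier moves from M06-2X/def2-TZVP, 6.2 kcal/mol, to ωB97M-V/def2-TZVP, 4.2 kcal/mol. Computed alike, 55 steps of its class show a median move of -2.7 kcal/mol; between -2.9 kcal/mol and -2.1 kcal/mol fall eight of ten moves: this step lies over the upper end of that span. The barrier at ωB97M-V/def2-TZVP of a next step computed alike is estimated by its barrier at M06-2X/def2-TZVP with the class's median added, give or take 0.6 kcal/mol: of the steps counted, eight of ten or more bear that out. This step's own barriers, 6.2 kcal/mol at M06-2X/def2-TZVP and 4.2 kcal/mol at ωB97M-V/def2-TZVP, differ by 2.0 kcal/mol; after the median is added the sum, 3.5 kcal/mol, stands 0.7 kcal/mol away, outside the allowance. This step does not belong to the 55 steps counted.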